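The azide `Clc1ccc([N:3]=[N+:2]=[N-:4])cc1` carries a para-chlorophenyl ring on N3, and its terminal atom N4 carries no group. The alkyne `FC(F)(F)OC[C:5]#[CH:9]` has a hydrogen on C9, while C5 bears a methylene group with the trifluoromethoxy group behind it. The step as drawn is `Clc1ccc([N:3]=[N+:2]=[N-:4])cc1.FC(F)(F)OC[C:5]#[CH:9]>>FC(F)(F)OC[c:5]1[n:3](-c2ccc(Cl)cc2)[n:2][n:4][cH:9]1`. The step drawn here, read from left to right, is a 1,3-dipolar cycloaddition of an azide to an alkyne. Two new bonds form, N3-C5 and N4-C9. The product has a five-membered ring of three nitrogens and two carbons, and the chlorophenyl ring and the side chain sit on neighbouring ring atoms.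

The forecaster reasoned that the price of the climb would lie in bending the azide unit and the alkyne. It judged that the chlorophenyl ring and the side chain would change this only slightly. It also expected an extra cost from placing the two substituents side by side. The forecaster reasoned that trading two pi bonds for two sigma bonds should release energy, and that conjugation of the new ring with the aryl group should add to it.

The first question is how high the climb is. The level is ωB97M-V/def2-TZVP//B3LYP-D3(BJ)/def2-SVP in the gas phase, the energies are given in electronic energy and a barrier is counted from the separated molecules, unless something else is named. For this saddle point the calculation finds an 18.1 kcal/mol barrier above the separated molecules, in electronic energy at ωB97M-V/def2-TZVP//B3LYP-D3(BJ)/def2-SVP in the gas phase. The blind forecast of 26.0 kcal/mol for the barrier in electronic energy above the separated molecules at ωB97M-V/def2-TZVP//B3LYP-D3(BJ)/def2-SVP in the gas phase came out 7.9 kcal/mol too high.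

Zero-point energy comes next, and with it the figure is an 18.7 kcal/mol barrier above the separated molecules, in electronic energy with zero-point energy at ωB97M-V/def2-TZVP//B3LYP-D3(BJ)/def2-SVP in the gas phase. The enthalpy of activation is the heat content of the saddle point beyond that of the separated molecules, with vibrational and thermal energy counted in. The next kind on the ladder gives an 18.3 kcal/mol barrier above the separated molecules, in enthalpy at ωB97M-V/def2-TZVP//B3LYP-D3(BJ)/def2-SVP in the gas phase. Free energy brings a 31.7 kcal/mol barrier above the separated molecules, in free energy (harmonic, 1 atm) at ωB97M-V/def2-TZVP//B3LYP-D3(BJ)/def2-SVP in the gas phase. A different handling of the low modes gives a 33.0 kcal/mol barrier above the separated molecules, in free energy (low modes after Grimme, 1 atm) at ωB97M-V/def2-TZVP//B3LYP-D3(BJ)/def2-SVP in the gas phase. The standard state is the final switch: the harmonic treatment gives a 29.8 kcal/mol barrier above the separated molecules, in free energy (harmonic, 1 M) at ωB97M-V/def2-TZVP//B3LYP-D3(BJ)/def2-SVP in the gas phase, and the low-mode treatment gives a 31.1 kcal/mol barrier above the separated molecules, in free energy (low modes after Grimme, 1 M) at ωB97M-V/def2-TZVP//B3LYP-D3(BJ)/def2-SVP in the gas phase.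

Now the level of theory. One set of structures, the saddle point and the minima on both sides as optimised at B3LYP-D3(BJ)/def2-SVP, gives a barrier in electronic energy above the separated molecules in the gas phase of 11.5 kcal/mol at B3LYP-D3(BJ)/def2-SVP, 15.6 kcal/mol at M06-2X/6-31G(d), 17.6 kcal/mol at ωB97X-D/6-311+G(d,p), 15.8 kcal/mol at ωB97X-D/def2-SVP and 18.1 kcal/mol at ωB97M-V/def2-TZVP. Measured against the geometry's own level, from B3LYP-D3(BJ)/def2-SVP to M06-2X/6-31G(d)//B3LYP-D3(BJ)/def2-SVP the barrier, counted from the separated molecules, rises by 4.1 kcal/mol; both barriers are in electronic energy in the gas phase. With the small-basis range-separated functional, from B3LYP-D3(BJ)/def2-SVP to ωB97X-D/def2-SVP//B3LYP-D3(BJ)/def2-SVP the barrier, counted from the separated molecules, rises by 4.3 kcal/mol; both barriers are in electronic energy in the gas phase. With the larger basis, from B3LYP-D3(BJ)/def2-SVP to ωB97X-D/6-311+G(d,p)//B3LYP-D3(BJ)/def2-SVP the barrier, counted from the separated molecules, rises by 6.1 kcal/mol; both barriers are in electronic energy in the gas phase.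

Going from the gas phase to a conductor-like polarizable continuum model of acetonitrile at B3LYP-D3(BJ)/def2-SVP, in electronic energy, raises the barrier, counted from the separated molecules, by 2.1 kcal/mol. With the second model of that solvent, going from the gas phase to the SMD (solvation model based on density) continuum model of acetonitrile at B3LYP-D3(BJ)/def2-SVP, in electronic energy, moves the barrier, counted from the separated molecules, by 0.9 kcal/mol: the two values count as about the same. Turning to the other solvent, going from the gas phase to a conductor-like polarizable continuum model of toluene at B3LYP-D3(BJ)/def2-SVP, in electronic energy, raises the barrier, counted from the separated molecules, by 1.2 kcal/mol. Its second model completes the set, and going from the gas phase to the SMD (solvation model based on density) continuum model of toluene at B3LYP-D3(BJ)/def2-SVP, in electronic energy, moves the barrier, counted from the separated molecules, by 0.2 kcal/mol: the two values count as about the same.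

That leaves where the step leads. The path closes with a -66.3 kcal/mol reaction energy between the minima at the two ends of the path, in electronic energy at ωB97M-V/def2-TZVP//B3LYP-D3(BJ)/def2-SVP in the gas phase. The geometry's own level has a -63.6 kcal/mol reaction energy between the minima at the two ends of the path, in electronic energy at B3LYP-D3(BJ)/def2-SVP in the gas phase. The two sides show a -73.8 kcal/mol reaction energy between the separate, relaxed molecules of the two sides, in electronic energy at ωB97M-V/def2-TZVP//B3LYP-D3(BJ)/def2-SVP in the gas phase. The blind forecast of -60.0 kcal/mol for the reaction energy in electronic energy between the separate, relaxed molecules of the two sides at ωB97M-V/def2-TZVP//B3LYP-D3(BJ)/def2-SVP in the gas phase came out 13.8 kcal/mol too high.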